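As drawn, the step is `OC(CC[C@@H](C)[OH:5])=O.[C:9](=O)([n+:7]1ccc(cc1)N(C)C)C.C(C)([O-:8])=O>>[O:5]([C:9](C)=O)[C@@H](CCC(=O)O)C.O=C(C)[OH:8].c1(cc[n:7]cc1)N(C)C`. O5 is the hydroxyl oxygen of the substrate, and its carbon also bears a methyl group and a chain that carries a carboxylic acid group. C9 is the carbonyl carbon of the acetyl group in the acetyl dimethylaminopyridinium. It is bonded to the ring nitrogen N7, which bears the formal positive charge, and a dimethylamino group stands at the ring position opposite N7. O8 belongs to the acetate, which bears the formal negative charge. The change drawn is an acyl transfer from an acyl pyridinium ion to an alcohol, with a carboxylate taking the proton. O5-C9 and H5-O8 form, while C9-N7 and O5-H5 break.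

The forecaster was shown the drawings, the bonds that change, the method and the questions, but no number. The forecaster thought C9 highly electrophilic. The dimethylamino group should stabilise the cation and make it less reactive. Acetate should be a strong base in the gas phase, and the hydroxyl oxygen should become a good nucleophile as it nears C9. Electrostatic attraction should stabilise the reactants strongly, and the neutralisation of charge should favour the step. The ordered arrangement should cost some energy. The forecaster inferred a figure for the barrier from these effects.

The forecaster thought C9-N7 long and weak in the reactant. It expected a clear stretch of this bond at the transition state as the aminopyridine began to depart. The hydroxyl group should become much more acidic as O5 bonds to the cationic acyl carbon, and acetate should pull strongly on H5. The forecaster therefore expected O5-H5 to be clearly elongated at the saddle point, with H5 shared between O5 and O8.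

What does the transition state look like? The Wiberg bond orders stem from GFN2-xTB. The saddle point shows lengths of 1.96 Å for O5-C9 and 1.24 Å for H5-O8 and 1.53 Å for C9-N7 and 1.17 Å for O5-H5. On the carbon-nitrogen distance, the forecast of 1.75 Å for C9-N7 ended up 0.22 Å too long. The forecast of 1.25 Å for O5-H5 lay 0.08 Å too long. For comparison, the reactant has a C9-N7 length of 1.46 Å at the reactant end of the path and O5-H5 measuring 1.00 Å at the path's start. The product has an O5-C9 distance of 1.36 Å at the path's end and H5-O8 measuring 0.98 Å at the path's product end. Back at the transition state, the forming bonds carry an O5-C9 bond order of 0.31 in the transition structure and an H5-O8 bond order of 0.39. The breaking bonds carry a C9-N7 bond order of 0.82 and an O5-H5 bond order of 0.43.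

How high is the step, and where does it finish? The source of both geometries and energies is the neural network potential OrbMol v2. The potential aims to copy ωB97M-V with def2-TZVPD. A small network taught on like steps at the potential's target DFT level adjusted the electronic energies and left the geometries unchanged. Counting starts at the starting minimum, in gas-phase electronic energy; at the start of the path the molecules form a single complex. The calculation shows an activation barrier of 9.3 kcal/mol. The blind guess of 11.0 kcal/mol for the barrier turned out 1.7 kcal/mol too high. The step as a whole comes with an energy change of -16.5 kcal/mol from one end of the path to the other, with the products still together as one complex. The barrier counts from one conformer and arrangement of the partners, and a lower one may exist. Electronic energies contain no zero-point energy, while a hydrogen moves in this step. At the end of this path the pyridine has left the carbon; a shallow tetrahedral adduct on the way is not ruled out at the reference level.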